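`COc1cccc(/[CH:2]=[CH:1]/[CH2:7][S@:5](C)=[O:4])c1`

Five atoms make up the ring in which the bonds change, and the step as drawn contains them all, C2, C1, C7, S5 and O4: `COc1cccc(/[CH:2]=[CH:1]/[CH2:7][S@:5](C)=[O:4])c1>>COc1cccc([C@@H:2]([CH:1]=[CH2:7])[O:4][S:5]C)c1`. As drawn, from left to right, this step is a [2,3]-sigmatropic rearrangement of an allylic sulfoxide or selenoxide (the Mislow-Evans type). In the reactant, S5 carries O4 and a methyl group and is bonded to C7, a methylene carbon. C7 is bonded to C1, and C1 is double-bonded to C2, which bears the methoxy-substituted benzene ring. Reading across to the product, C2-O4 forms and C7-S5 breaks. C1-C7 rises to a double bond, C2-C1 drops to a single bond, and S5-O4 drops to a single bond. The sulfur atom has left carbon and now stays attached through O4, while C2 carries the oxygen, the benzene ring and a terminal vinyl group. The drawing marks a stereocentre at S5 in the reactant and one at C2 in the product.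

This change runs through one saddle point, and several numbers can be quoted as its barrier. From which minimum is the climb counted? What does the choice of level do to the height, with the geometries unchanged? What does a continuum medium do to it? And where does the path end, relative to where it began?

An energy needs its terms stated first: unless something else is named, an energy here is an electronic energy at ωB97M-V/def2-TZVP on geometries from B3LYP-D3(BJ)/def2-SVP in the gas phase and a barrier is counted from the reactant at its lowest located minimum. On those terms, the climb to the saddle point comes out as a 27.4 kcal/mol barrier above the reactant at its lowest located minimum, in electronic energy at ωB97M-V/def2-TZVP//B3LYP-D3(BJ)/def2-SVP in the gas phase.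

The path itself begins at a minimum of the reactant, and that minimum is a separate zero. Here the step has a 25.8 kcal/mol barrier above the minimum at the reactant end of the path, in electronic energy at ωB97M-V/def2-TZVP//B3LYP-D3(BJ)/def2-SVP in the gas phase.

Next the level changes while the structures stay as they are. Keeping the structures of the saddle point and of the minima on both sides as B3LYP-D3(BJ)/def2-SVP gave them, the barrier in electronic energy above the reactant at its lowest located minimum in the gas phase is 13.7 kcal/mol at B3LYP-D3(BJ)/def2-SVP, 21.9 kcal/mol at M06-2X/6-311+G(d,p), 18.1 kcal/mol at PBE0-D3(BJ)/def2-SVP, 25.0 kcal/mol at PBE0-D3(BJ)/def2-TZVP and 27.4 kcal/mol at ωB97M-V/def2-TZVP. How far does each of three levels stand from the one that supplied the geometries? Beginning with the first of them, with B3LYP-D3(BJ)/def2-SVP as the reference, M06-2X/6-311+G(d,p)//B3LYP-D3(BJ)/def2-SVP gives a barrier, counted from the reactant at its lowest located minimum, that is 8.2 kcal/mol higher, in electronic energy in the gas phase. Turning to a second functional, with B3LYP-D3(BJ)/def2-SVP as the reference, PBE0-D3(BJ)/def2-SVP//B3LYP-D3(BJ)/def2-SVP gives a barrier, counted from the reactant at its lowest located minimum, that is 4.4 kcal/mol higher, in electronic energy in the gas phase. With that functional on the other basis set, with B3LYP-D3(BJ)/def2-SVP as the reference, PBE0-D3(BJ)/def2-TZVP//B3LYP-D3(BJ)/def2-SVP gives a barrier, counted from the reactant at its lowest located minimum, that is 11.3 kcal/mol higher, in electronic energy in the gas phase.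

Last comes the medium. Two solvents, each in two continuum models, complete the comparison. For the first solvent, at B3LYP-D3(BJ)/def2-SVP, in electronic energy, a conductor-like polarizable continuum model of acetonitrile in place of the gas phase raises the barrier, counted from the reactant at its lowest located minimum, by 2.4 kcal/mol. Under its second model, at B3LYP-D3(BJ)/def2-SVP, in electronic energy, the SMD (solvation model based on density) continuum model of acetonitrile in place of the gas phase raises the barrier, counted from the reactant at its lowest located minimum, by 1.9 kcal/mol. With the second solvent, at B3LYP-D3(BJ)/def2-SVP, in electronic energy, a conductor-like polarizable continuum model of toluene in place of the gas phase raises the barrier, counted from the reactant at its lowest located minimum, by 1.3 kcal/mol. Its other model completes the set: at B3LYP-D3(BJ)/def2-SVP, in electronic energy, the SMD (solvation model based on density) continuum model of toluene in place of the gas phase raises the barrier, counted from the reactant at its lowest located minimum, by 1.3 kcal/mol.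

Where does the step lead? The path closes with a reaction energy of 2.8 kcal/mol between the minima at the two ends of the path, in electronic energy at ωB97M-V/def2-TZVP//B3LYP-D3(BJ)/def2-SVP in the gas phase. The calculation also gives a reaction energy of -6.1 kcal/mol between the minima at the two ends of the path, in electronic energy at B3LYP-D3(BJ)/def2-SVP in the gas phase.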